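I start with the drawing: `CC(=O)O[C@H:1]1[CH2:6][N:4]1[N:9]=O>>CC(=O)O[CH:1]=[CH2:6].O=[N+:9]=[N-:4]`. C1 carries the acetoxy group and one hydrogen. C6 is a plain methylene end. N4 joins both carbons in a three-membered ring. N4 also carries the nitroso group through N9.

The step drawn here, read from left to right, is a cheletropic loss of nitrous oxide from an N-nitrosoaziridine.

I list what must change. C1-N4 breaks. C6-N4 breaks. C1-C6 rises to a double bond in the alkene. N4-N9 gains double-bond character in the departing fragment. C1 and C6 differ in what they carry, and that gives me my questions. Which end of the ring lets go of N4 sooner? How far has each bond come at the saddle point? How high is the climb, and where does the step end?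

I begin with the ring bonds in the reactant, which has C1-N4 measuring 1.43 Å at the reactant end of the path, with C6-N4 measuring 1.45 Å. The optimised saddle point has lengths of 2.02 Å for C1-N4 and 1.58 Å for C6-N4 at the transition state.

Next I need a measure of progress: by bond order is meant the Wiberg bond order in the IAO basis, by charge the IAO charge, at B3LYP-D3(BJ)/def2-SVP. C1-N4 stands at 60% of its change in bond order at the transition state, and C6-N4 stands at 18% of its change in bond order. Along the path C1-N4 changes before C6-N4. That settles the sequence for me. Is there an intermediate between the two breaking events? Along the path the bonds change in one stage. Where does the saddle point lie between the two ends? The transition state is early.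

Now I turn to the climb. Unless something else is named, an energy here is an electronic energy at ωB97X-D/def2-TZVP on geometries from B3LYP-D3(BJ)/def2-SVP in the gas phase, and a barrier is counted from the minimum at the reactant end of the path. The calculation gives a barrier of 23.6 kcal/mol in electronic energy above the minimum at the reactant end of the path at ωB97X-D/def2-TZVP//B3LYP-D3(BJ)/def2-SVP in the gas phase. One question remains, the end of the step. The path closes with a reaction energy in electronic energy between the minima at the two ends of the path at ωB97X-D/def2-TZVP//B3LYP-D3(BJ)/def2-SVP in the gas phase that comes to -27.4 kcal/mol.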